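`C=[C:1](/[N:2]=[N:5]/N)[CH:7]=O`

The bonds to be made and broken here, C7-N5 and C1-C7, can be read from the labels of `C=[C:1](/[N:2]=[N:5]/N)[CH:7]=O>>C=[C:1]=[N:2][N:5](N)[CH:7]=O`. Steps of two public data sets, computed anew, with the same pattern of forming, breaking and order-changing bonds between the same elements make up its class.

What are you looking at on the left? An open chain of carbon and nitrogen atoms with no ring in it and no formal charge. C1 is the hub: it carries a methylene end through a double bond, the formyl group through C7, and N2 through a single bond. That gives C1 three neighbours and no hydrogen. N2 is joined to N5 by a double bond and bears nothing else. N5 carries an amino group. C7 bears its oxygen through a double bond, and one hydrogen.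

What has to happen? C7 is the carbon that changes partner. C1-C7 breaks and C7-N5 forms. C1-N2 rises to a double bond, and N2-N5 drops to a single bond. Where does C7 end up? On N5, two bonds along the chain from C1. At the saddle point the reacting atoms C1, N2, N5 and C7 form a ring of four atoms.

Does any hydrogen change place? No: two stay on the methylene end, two on the amino group and one on C7, and the formyl group keeps its oxygen.

What is new in the product? C1 now stands between two double bonds, one to the methylene end and one to N2. N5 now bears three single bonds: to N2, to the amino group and to the formyl group.

Both barriers are electronic energies in the gas phase, counted from the minimum at the reactant end of the path, on geometries from B3LYP-D3(BJ)/def2-SVP. -0.1 kcal/mol: by so much this step's barrier moves from B3LYP/def2-SVP, 60.8 kcal/mol, to B3LYP-D3(BJ)/def2-SVP, 60.7 kcal/mol. Eight of ten of the 30 steps of its class computed alike show a move between -1.1 kcal/mol and +0.3 kcal/mol, with a median of -0.5 kcal/mol: this step lies inside that span. Between B3LYP/def2-SVP and B3LYP-D3(BJ)/def2-SVP the class's median move is small, -0.5 kcal/mol: on a next step of this class computed alike it is the allowance that counts: 0.8 kcal/mol around the barrier at B3LYP/def2-SVP with the median added, as in eight of ten or more of these steps. On this step itself 60.8 kcal/mol with the median added gives 60.3 kcal/mol, 0.4 kcal/mol from the 60.7 kcal/mol at B3LYP-D3(BJ)/def2-SVP: within that allowance; without the median added the miss is 0.1 kcal/mol; this step is one of the 30 steps counted.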